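The forecaster could see the two drawn structures, the list of bonds that change, and the method to be used. It could see no energy, no length and no frequency. The starting material is `N#Cc1ccoc1`, a five-membered ring with one oxygen and a cyano group, and the product is `N#CC1=C[O+]=[C-]C1`. With labels the step reads `N#Cc1co[cH:3][cH:1]1>>N#CC1=C[O+]=[C-:3][CH2:1]1`. C3 is the ring carbon next to the oxygen and carries H3. C1 is its neighbour in the ring and already carries one hydrogen of its own. C3-H3 breaks and C1-H3 forms, so H3 moves from one carbon to the adjacent one, and the three reacting atoms make a ring of three at the saddle point. In the drawn product C1 holds two hydrogens, C3 holds none and bears a formal negative charge, and the oxygen bears a formal positive charge.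

The forecaster reasoned that the ring would give up its special stability and that C3 would become a costly two-coordinate carbon. It therefore expected a strongly uphill step, and it expected the barrier to lie above the reaction energy because H3 would have to cross the bond between C3 and C1 in a tight three-centre arrangement. The forecaster thought that the oxygen lone pair would help the emerging centre at C3 somewhat. The forecaster judged that the cyano group would change the barrier only slightly. Because the step should cost so much energy, the forecaster expected a transition state like the product, with H3 beyond the midpoint of its journey. Both bonds to H3 should then sit in the usual bridged range, with C1-H3 expected to be fairly short and C3-H3 expected to be clearly stretched.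

Now the geometry. The calculation puts H3 between the two carbons, with lengths of 1.27 Å for C1-H3 and 1.37 Å for C3-H3 at the transition state. For reference, the calculation gives C3-H3 measuring 1.09 Å at the reactant end of the path and C1-H3 measuring 1.11 Å at the product end of the path. The saddle point has a single imaginary frequency of 1035i cm-1, and the path has a single stage.

How far along is the transfer? A word on definitions: the charges are IAO charges and the bond orders are of Wiberg's kind, in the IAO basis. By the calculation, C1-H3 has made 56% of its change in bond order at the transition state, and C3-H3 has made 60% of its change in bond order. The calculation also gives C3-C1 with a bond order of 1.29.

Next the cost. For the energies, the level is B3LYP-D3(BJ)/def2-SVP in the gas phase and the energies are given in electronic energy, unless something else is named; a barrier is counted from the minimum at the reactant end of the path. The calculation gives a reaction energy of 61.7 kcal/mol in electronic energy between the minima at the two ends of the path at B3LYP-D3(BJ)/def2-SVP in the gas phase. The climb to the saddle point comes out as a 73.0 kcal/mol barrier in electronic energy above the minimum at the reactant end of the path at B3LYP-D3(BJ)/def2-SVP in the gas phase. With the other two functionals included, the same saddle point gives a barrier in electronic energy above the minimum at the reactant end of the path in the gas phase of 71.0 kcal/mol at M06-2X/def2-TZVP, 69.2 kcal/mol at ωB97M-V/def2-TZVP and 73.0 kcal/mol at B3LYP-D3(BJ)/def2-SVP.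

That leaves the four guesses. On the height of the climb, the blind forecast of 76.0 kcal/mol for the barrier in electronic energy above the minimum at the reactant end of the path at B3LYP-D3(BJ)/def2-SVP in the gas phase came out 3.0 kcal/mol too high. On the bond being made, the blind forecast of 1.31 Å for C1-H3 at the transition state came out 0.04 Å too long, which counts as a hit. On the bond being given up, the forecast of 1.39 Å for C3-H3 came out 0.02 Å too long, which counts as a hit. On where the saddle point sits along the path, the blind forecast that the transition state would be late does not hold: the transition state is central.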